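The azide `C=C[N:2]=[N+:1]=[N-:9]` has a chain of three nitrogens. N2 at one end carries a vinyl group, N1 stands in the middle, and N9 at the far end carries nothing. The alkyne `CCOC[C:3]#[CH:4]` has two distinct ends as well. C3 carries the ethoxymethyl group, and C4 carries a single hydrogen. The oxygen of the ethoxymethyl group stands one carbon away from C3, and the ethyl end of that group lies beyond the oxygen. Each molecule thus offers one end with a group on it and one bare end.

In how many ways can these ends meet? There are two. One way runs `C=C[N:2]=[N+:1]=[N-:9].CCOC[C:3]#[CH:4]>>C=C[n:2]1[n:1][n:9][c:3](COCC)[cH:4]1`. Here N2-C4 forms and N9-C3 forms, which gives `C=Cn1cc(COCC)nn1`. This is the substituted carbon at terminal nitrogen path. The other way runs `C=C[N:2]=[N+:1]=[N-:9].CCOC[C:3]#[CH:4]>>C=C[n:2]1[n:1][n:9][cH:4][c:3]1COCC`. Here N2-C3 forms and N9-C4 forms, which gives `C=Cn1nncc1COCC`. This is the substituted carbon at substituted nitrogen path. Each product is a five-membered ring of three nitrogens and two carbons, and each holds every atom of the azide and the alkyne. In `C=Cn1nncc1COCC` the vinyl and ethoxymethyl groups stand on neighbouring ring atoms. In `C=Cn1cc(COCC)nn1` a ring carbon bearing a hydrogen lies between them.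

Which orientation should have the lower barrier, judged from these structures alone? The forecaster reasoned that neither molecule would be strongly polarized, so the electronic preference between the orientations should be weak. The forecaster reasoned that N9 would be the most electrophilic and most exposed end of the azide. It reasoned that N9 would pair best with C3, which it took to carry the larger coefficient, probably mistakenly, since in such an alkyne the larger HOMO coefficient usually lies on the terminal carbon. The forecaster argued that N2 would then pair with the bare carbon C4. The forecaster thought that the other orientation would set the two groups on adjacent ring atoms, where they should get in each other's way at the transition state. The forecaster expected that both effects would point the same way. The forecaster expected that the path forming N9-C3 and N2-C4 would have the lower barrier. The forecaster reasoned that an unactivated alkyne and small substituents would limit the gap.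

The level is ωB97M-V/def2-TZVP//B3LYP-D3(BJ)/def2-SVP in the gas phase, the energies are given in electronic energy and a barrier is counted from the separated molecules, unless something else is named. The blind forecast that the substituted carbon at terminal nitrogen path would have the lower barrier does not hold: the barrier in electronic energy above the separated molecules at ωB97M-V/def2-TZVP//B3LYP-D3(BJ)/def2-SVP in the gas phase on the substituted carbon at substituted nitrogen path, 17.4 kcal/mol, is lower than that on the substituted carbon at terminal nitrogen path, 20.4 kcal/mol. As for the size of the separation, the blind forecast of 1.5 kcal/mol for the gap by which the substituted carbon at terminal nitrogen path would lie below the other, both barriers taken in electronic energy above the separated molecules at ωB97M-V/def2-TZVP//B3LYP-D3(BJ)/def2-SVP in the gas phase, came out 4.5 kcal/mol too large.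

How wide is the separation between the two transition states? The barrier in electronic energy above the separated molecules at ωB97M-V/def2-TZVP//B3LYP-D3(BJ)/def2-SVP in the gas phase of the substituted carbon at substituted nitrogen path lies 3.0 kcal/mol below that of the substituted carbon at terminal nitrogen path. Read as a verdict on the fork, the substituted carbon at substituted nitrogen path is favoured over the substituted carbon at terminal nitrogen path, of the paths computed.

How far have the new bonds come at each transition state? Charges are IAO charges and bond orders are Wiberg bond orders in the IAO basis, at B3LYP-D3(BJ)/def2-SVP. The transition state is early in both paths. Two bonds form on each path, and each bond can be taken in turn. N2-C4 stands at 22% of its change in bond order at the transition state of the substituted carbon at terminal nitrogen path, and N9-C3 stands at 23% of its change in bond order. At the transition state of the substituted carbon at terminal nitrogen path, N9-C3 and N2-C4 are about equally far along. For the rival path, N2-C3 stands at 20% of its change in bond order at the transition state of the substituted carbon at substituted nitrogen path, and N9-C4 stands at 24% of its change in bond order. At the transition state of the substituted carbon at substituted nitrogen path, N9-C4 and N2-C3 are about equally far along.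

Where do the charges at these transition states stand? The two paths are about the same in the charge on N2 and the charge on N9, all at the transition state. Next come the two alkyne carbons. The calculation shows C3 with a charge of -0.05 e at the transition state of the substituted carbon at terminal nitrogen path beside C4 with a charge of -0.18 e. On the rival path it shows C3 with a charge of -0.02 e at the transition state of the substituted carbon at substituted nitrogen path beside C4 with a charge of -0.22 e.

Do the two products stand apart in energy? The reaction energy in electronic energy between the separate, relaxed molecules of the two sides at ωB97M-V/def2-TZVP//B3LYP-D3(BJ)/def2-SVP in the gas phase on the substituted carbon at terminal nitrogen path, -74.0 kcal/mol, and that on the substituted carbon at substituted nitrogen path, -73.9 kcal/mol, are about the same.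

What remains is the pair of barriers from the method that supplied the geometries. The barrier in electronic energy above the separated molecules at B3LYP-D3(BJ)/def2-SVP in the gas phase on the substituted carbon at substituted nitrogen path, 10.0 kcal/mol, is lower than that on the substituted carbon at terminal nitrogen path, 13.8 kcal/mol.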